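Which bonds change in the step `c1(c(Cl)cc(cc1)NC(=O)N(c1ccc(cc1)-c1cc(C#N)ccc1)CC[N:7](CCC[CH2:4][Br:9])C)F>>Clc1cc(ccc1F)NC(N(CC[N+:7]1(CCC[CH2:4]1)C)c1ccc(cc1)-c1cccc(C#N)c1)=O.[Br-:9]`, what does its transition state look like, and how high is its barrier?

N7 bears a methyl group, a chain of four carbons that ends in C4, and a two-carbon arm to a urea nitrogen. C4 is a methylene end and carries Br9. The urea carries aryl groups, with a cyano group on one side and chlorine and fluorine on the other. Reading across the arrow, N7-C4 forms and C4-Br9 breaks. The product holds a five-membered ring with a formal positive charge on its nitrogen, beside a bromide anion. As drawn, the step is a cyclisation in which an amine drives out bromide from its own chain.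

The forecaster reasoned that a neutral molecule turning into a cation and an anion would pay a penalty for separating charge. It thought the tether would place the nitrogen lone pair well for ring closure. It thought the unhindered primary carbon C4 and the good leaving group would lower the barrier. The forecaster judged that the flexible urea arm might stabilise the departing bromide internally. The forecaster concluded that its barrier should come from balancing the penalty against these aids. The forecaster reasoned that bromide would need to be well separated before the ion pair could be stabilised. It expected C4-Br9 to be stretched well beyond its normal length. It expected N7-C4 to be fairly short and a little lengthened by the ring constraint.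

The reactant comes with a C4-Br9 distance of 1.95 Å at the start of the path. The saddle point shows 2.08 Å for N7-C4 and 2.48 Å for C4-Br9 in the transition structure. The forecast of 2.07 Å for N7-C4 ended up 0.01 Å too short. On the breaking bond, the forecast of 2.55 Å for C4-Br9 turned out 0.07 Å too long. The product side has N7-C4 at 1.52 Å in the path's last minimum.

How far has each bond changed at the transition state? Here Wiberg bond orders were computed with GFN2-xTB. The calculation finds N7-C4 with a bond order of 0.31 at the saddle and C4-Br9 with a bond order of 0.57.

How high is the barrier? Both geometries and energies stem from a neural network potential named OrbMol v2. Barriers start from the minimum on the reactant side, as gas-phase free energy (low modes after Grimme, 298 K, 1 atm), except where stated. The computation finds a barrier of 22.0 kcal/mol. The blind forecast of 21.0 kcal/mol for the barrier ended up 1.0 kcal/mol too low. The energy balance of the step comes to a reaction energy of -0.5 kcal/mol, between the path's two minima, where the products lie together as an ion pair. The barrier rests on one initial conformer. The potential was built to copy ωB97M-V with def2-TZVPD.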